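`O=[N+]([O-])/[CH:8]=[CH:1]/[CH:6]=[CH2:5].CCC(=O)/[CH:3]=[CH:7]/C`

How high is the barrier of this step, and how much does that number depend on the level of theory?

Begin with the ring of atoms in which the bonds change: at the saddle point the reacting atoms C5, C6, C1, C8, C7 and C3 form a ring of six. The reaction as drawn is `O=[N+]([O-])/[CH:8]=[CH:1]/[CH:6]=[CH2:5].CCC(=O)/[CH:3]=[CH:7]/C>>CCC(=O)[C@@H:3]1[CH2:5][CH:6]=[CH:1][C@H:8]([N+](=O)[O-])[C@H:7]1C`. As drawn, from left to right, this step is a Diels-Alder reaction. Take the two partners in turn. In `[CH2:5]=[CH:6]/[CH:1]=[CH:8]/[N+](=O)[O-]` the four carbons C8, C1, C6 and C5 form a chain, and C8 carries the nitro group. In `C/[CH:7]=[CH:3]/C(=O)CC` the double bond runs between C3 and C7; C3 carries the propanoyl group and C7 the methyl group. Now read across the arrow. C5-C3 forms and C8-C7 forms, and these two new bonds join the ends of the chain to the two carbons of the partner. Inside the chain, C6-C1 rises to a double bond, while C5-C6 drops to a single bond and C1-C8 drops to a single bond. In the partner, C3-C7 drops to a single bond. The transition state in question is endo, with the propanoyl carbonyl group s-cis to the C3-C7 double bond.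

So three things are open. How high is the barrier where the geometry was found? What do other levels give on those same geometries? And how far does each of them stand from the geometry's own level?

The level is B3LYP-D3(BJ)/def2-SVP in the gas phase, the energies are given in electronic energy and a barrier is counted from the separated molecules, unless something else is named. The saddle point and the minima on both sides were optimised at B3LYP-D3(BJ)/def2-SVP, and every other level here is a single point on those geometries. At the geometry's own level, the step has a barrier of 9.8 kcal/mol in electronic energy above the separated molecules at B3LYP-D3(BJ)/def2-SVP in the gas phase. The first single point, which changes the basis set, gives a barrier of 10.2 kcal/mol in electronic energy above the separated molecules at B3LYP-D3(BJ)/6-31G(d)//B3LYP-D3(BJ)/def2-SVP in the gas phase. The second single point, which changes both the functional and the basis set, gives a barrier of 16.8 kcal/mol in electronic energy above the separated molecules at ωB97X-D/6-311+G(d,p)//B3LYP-D3(BJ)/def2-SVP in the gas phase.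

Now the other end of the step, the product against the two partners. The geometry's own level gives a reaction energy of -41.8 kcal/mol in electronic energy between the separate, relaxed molecules of the two sides at B3LYP-D3(BJ)/def2-SVP in the gas phase. The first single point gives a reaction energy of -40.9 kcal/mol in electronic energy between the separate, relaxed molecules of the two sides at B3LYP-D3(BJ)/6-31G(d)//B3LYP-D3(BJ)/def2-SVP in the gas phase. The second gives a reaction energy of -45.6 kcal/mol in electronic energy between the separate, relaxed molecules of the two sides at ωB97X-D/6-311+G(d,p)//B3LYP-D3(BJ)/def2-SVP in the gas phase.

Back to the barrier, and to the distance of each single point from the geometry's own level. For the first single point, in electronic energy in the gas phase, the change from B3LYP-D3(BJ)/def2-SVP to B3LYP-D3(BJ)/6-31G(d)//B3LYP-D3(BJ)/def2-SVP moves the barrier, counted from the separated molecules, by 0.4 kcal/mol: the two values count as about the same. For the second, in electronic energy in the gas phase, the change from B3LYP-D3(BJ)/def2-SVP to ωB97X-D/6-311+G(d,p)//B3LYP-D3(BJ)/def2-SVP raises the barrier, counted from the separated molecules, by 7.0 kcal/mol.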